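The forecaster could see the structures of the step and the bonds that change, along with the level, the medium and the question asked; it could see no energy, no length and no charge from the calculation. The reaction is `FC(F)(F)[N+:3](=[O:5])[O-:6].CO[CH:7]=[CH2:8]>>CO[C@@H:7]1[O:6][N:3](C(F)(F)F)[O:5][CH2:8]1`. Partner A is `[O:5]=[N+:3]([O-:6])C(F)(F)F`, which bears N3, O5 and O6, and partner B is `[CH2:8]=[CH:7]OC`, which bears C7 and C8. C7 carries the methoxy group and C8 is the methylene end of the double bond, while N3 carries the trifluoromethyl group and both oxygen atoms. O5-C8 and O6-C7 form, C8-C7 drops to a single bond and O5-N3 drops to a single bond. The drawn product holds a five-membered ring of C7, O6, N3, O5 and C8.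

The forecaster reasoned that the nitro group would act as a dipole across O5 and O6. It argued that the delocalised nitrogen-oxygen bonds would make this a reluctant dipole with a high cost of distortion. It assumed that the driving force would be moderate, and it judged that these two points should fix the height of the barrier. The forecaster expected the methoxy group to polarise the double bond and make C8 its nucleophilic end. It inferred that O5-C8 should be the closer contact at the transition state and that O6-C7 should stay long. The forecaster expected a transition state central in overall progress.

In the calculation, the path runs in one stage, and the reacting atoms at the transition state form a ring of five atoms on an exo path. At the methylene end, the optimised structure has O5-C8 at 1.95 Å at the transition state. The forecast of 2.02 Å for O5-C8 is 0.07 Å longer than the calculated value and counts as a hit. On the carbon that carries the methoxy group, the saddle point has O6-C7 at 2.10 Å. The forecast of 2.50 Å for O6-C7 is 0.40 Å longer than the calculated value. At the other end of the path the ring stands closed, with O5-C8 at 1.43 Å at the product end of the path and O6-C7 at 1.44 Å.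

Bond orders give a second measure of these contacts, and the charges are IAO charges and the bond orders are of Wiberg's kind, in the IAO basis, at B3LYP-D3(BJ)/def2-SVP. The two forming bonds show a bond order of 0.46 for O5-C8 at the transition state and a bond order of 0.34 for O6-C7. The other three changing bonds carry a bond order of 1.25 for O5-N3, a bond order of 1.37 for C8-C7 and a bond order of 1.23 for N3-O6. O5-C8 stands at 49% of its change in bond order, and O6-C7 stands at 37% of its change in bond order. On average the two forming bonds stand at 43% of their change in bond order, and the step has a synchronicity of 0.86 at the transition state. The blind forecast that the transition state would be central holds: the transition state is central.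

The energies come next, and unless something else is named, an energy here is an enthalpy at ωB97X-D/def2-TZVP on geometries from B3LYP-D3(BJ)/def2-SVP in the gas phase, and a barrier is counted from the separated molecules. Across the whole step the calculation arrives at a reaction energy of -15.2 kcal/mol in enthalpy between the separate, relaxed molecules of the two sides at ωB97X-D/def2-TZVP//B3LYP-D3(BJ)/def2-SVP in the gas phase. The climb to the saddle point can be split into what each partner pays to take on its shape there and what the two partners then receive from each other. The 22.8 kcal/mol of electronic energy to distort partner A, the 11.1 kcal/mol of electronic energy to distort partner B and the electronic interaction energy of -19.5 kcal/mol between them add up to the barrier of 14.4 kcal/mol in electronic energy above the separated molecules at B3LYP-D3(BJ)/def2-SVP in the gas phase. The next question is how far this barrier moves. Going from the gas phase to the SMD (solvation model based on density) continuum model of acetonitrile at B3LYP-D3(BJ)/def2-SVP, in electronic energy, moves the barrier, counted from the separated molecules, by 0.8 kcal/mol, which counts as about the same. Going from the gas phase to the SMD (solvation model based on density) continuum model of toluene at B3LYP-D3(BJ)/def2-SVP, in electronic energy, moves the barrier, counted from the separated molecules, by 0.1 kcal/mol, which counts as about the same. What remains is the height of the barrier across functionals and basis sets. On the geometries optimised at B3LYP-D3(BJ)/def2-SVP, the saddle point's and those of the minima on both sides, the barrier in enthalpy above the separated molecules in the gas phase comes to 14.6 kcal/mol at B3LYP-D3(BJ)/def2-SVP, 17.9 kcal/mol at B3LYP-D3(BJ)/def2-TZVP, 15.6 kcal/mol at PBE0-D3(BJ)/def2-SVP, 18.2 kcal/mol at PBE0-D3(BJ)/def2-TZVP and 23.6 kcal/mol at ωB97X-D/def2-TZVP. The blind forecast of 20.0 kcal/mol for the barrier in enthalpy above the separated molecules at ωB97X-D/def2-TZVP//B3LYP-D3(BJ)/def2-SVP in the gas phase lies 3.6 kcal/mol under the calculated value.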